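`CC(C)(C)[C:6](=[CH2:5])[CH2:9][O:8][C:2](C)=[S:4]`

A: Look at the atoms first. The tert-butyl group sits on C6, the carbon next to both C5 and C9, and a methyl group sits on C2, the carbon that carries O8 and S4. The step as drawn is `CC(C)(C)[C:6](=[CH2:5])[CH2:9][O:8][C:2](C)=[S:4]>>CC(C)(C)[C:6]([CH2:5][S:4][C:2](C)=[O:8])=[CH2:9]`.

B: Which bonds have to change?

A: S4-C5 forms and O8-C9 breaks. C2-O8 rises to a double bond and S4-C2 drops to a single bond. C9-C6 rises to a double bond and C6-C5 drops to a single bond. In the reactant O8 links C2 and C9; in the product S4 links C2 and C5, and C6 still carries the tert-butyl group.

A: As drawn, from left to right, this step is a concerted [3,3] rearrangement of an O-allylic thiono compound to the S-allylic thiolo compound.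

B: What shape do the reacting atoms take at the saddle point?

A: They form a ring of six atoms, a chair.

B: How high is the barrier, then, and which number do we mean by that word? Does it stay put when the kind of energy is exchanged? And from where do we count?

A: Take the convention now: unless something else is named, an energy here is an electronic energy at ωB97M-V/def2-TZVP on geometries from B3LYP-D3(BJ)/def2-SVP in the gas phase, and a barrier is counted from the reactant at its lowest located minimum. In the calculation the step has a 33.2 kcal/mol barrier at ωB97M-V/def2-TZVP//B3LYP-D3(BJ)/def2-SVP in the gas phase, in electronic energy, above the reactant at its lowest located minimum.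

B: Add the zero-point energy.

A: That gives a 31.4 kcal/mol barrier at ωB97M-V/def2-TZVP//B3LYP-D3(BJ)/def2-SVP in the gas phase, in electronic energy with zero-point energy, above the reactant at its lowest located minimum. At B3LYP-D3(BJ)/def2-SVP in the gas phase, electronic energy with zero-point energy in place of electronic energy lowers the barrier, counted from the reactant at its lowest located minimum, by 1.8 kcal/mol.

B: And enthalpy?

A: Next comes a 31.2 kcal/mol barrier at ωB97M-V/def2-TZVP//B3LYP-D3(BJ)/def2-SVP in the gas phase, in enthalpy, above the reactant at its lowest located minimum. At B3LYP-D3(BJ)/def2-SVP in the gas phase, enthalpy in place of electronic energy lowers the barrier, counted from the reactant at its lowest located minimum, by 2.0 kcal/mol.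

B: Now the free energy. What is that quantity, exactly?

A: The free energy of activation is the difference in Gibbs free energy between the transition state and the reactant, the quantity that enters the rate constant. Here the step has a 32.2 kcal/mol barrier at ωB97M-V/def2-TZVP//B3LYP-D3(BJ)/def2-SVP in the gas phase, in free energy (harmonic, 1 atm), above the reactant at its lowest located minimum. At B3LYP-D3(BJ)/def2-SVP in the gas phase, free energy (harmonic, 1 atm) in place of electronic energy moves the barrier, counted from the reactant at its lowest located minimum, by 1.0 kcal/mol, which counts as about the same.

B: What about the treatment of the low modes?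

A: That version gives a 31.8 kcal/mol barrier at ωB97M-V/def2-TZVP//B3LYP-D3(BJ)/def2-SVP in the gas phase, in free energy (low modes after Grimme, 1 atm), above the reactant at its lowest located minimum. At B3LYP-D3(BJ)/def2-SVP in the gas phase, free energy (low modes after Grimme, 1 atm) in place of electronic energy lowers the barrier, counted from the reactant at its lowest located minimum, by 1.4 kcal/mol.

B: And the standard state?

A: The two versions become a 32.2 kcal/mol barrier at ωB97M-V/def2-TZVP//B3LYP-D3(BJ)/def2-SVP in the gas phase, in free energy (harmonic, 1 M), above the reactant at its lowest located minimum and a 31.8 kcal/mol barrier at ωB97M-V/def2-TZVP//B3LYP-D3(BJ)/def2-SVP in the gas phase, in free energy (low modes after Grimme, 1 M), above the reactant at its lowest located minimum.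

B: Every one of those starts from the reactant at its lowest located minimum. Is there a second zero?

A: The path has one of its own, the minimum at its reactant end. That zero gives a 32.5 kcal/mol barrier at ωB97M-V/def2-TZVP//B3LYP-D3(BJ)/def2-SVP in the gas phase, in electronic energy, above the minimum at the reactant end of the path.

B: Where does the step lead?

A: The path ends with a reaction energy of -11.2 kcal/mol at B3LYP-D3(BJ)/def2-SVP in the gas phase, in electronic energy, between the minima at the two ends of the path. The step has a reaction energy of -12.2 kcal/mol at ωB97M-V/def2-TZVP//B3LYP-D3(BJ)/def2-SVP in the gas phase, in electronic energy, between the minima at the two ends of the path.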